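`C/[CH:3]=[CH:4]/[CH2:2][O:6]/[CH:5]=[CH:8]/C1CC1>>C[C@H:3]([CH:4]=[CH2:2])[C@@H:8](C1CC1)[CH:5]=[O:6]`

`CC(C)(C)/[CH:8]=[CH:5]/[O:6][CH2:2]/[CH:4]=[CH:3]/C>>CC(C)(C)[C@@H:8]([C@@H:3](C)[CH:4]=[CH2:2])[CH:5]=[O:6]`

As drawn, from left to right, either reaction is a Claisen-type [3,3]-sigmatropic rearrangement of an allyl vinyl or allyl aryl ether, sulfide or amine.

The cyclopropyl member and the tert-butyl member both run on the same chain of six atoms. O6 is the ether oxygen of each molecule. On one side it carries the methylene carbon C2, which is attached to C4, and C4 is double-bonded to C3, a carbon bearing a methyl group. On the other side O6 sits on C5, and C5 is double-bonded to C8. In both members the new carbon-carbon bond C8-C3 forms and the O6-C2 bond breaks. C5-O6 rises to a double bond and C2-C4 rises to a double bond, while C8-C5 drops to a single bond and C4-C3 drops to a single bond. The one thing changed is the group on C8: a three-membered carbon ring in the cyclopropyl member, a carbon bearing three methyl groups in the tert-butyl member. Either way it sits directly on an atom that gains a bond. Each product is an aldehyde, with C5 as the carbonyl carbon and O6 as its oxygen. There, C8 holds the varied group and is bonded to C3, which holds the methyl group and a terminal vinyl group made of C4 and C2.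

A barrier means, for both members, the height above the reactant at its lowest located minimum; one set of geometries, from the gas phase, serves both media; the numbers compared are electronic energies at B3LYP-D3(BJ)/def2-SVP; at 1.0 kcal/mol or less a gap counts as too close to call. Each member's transition state is a boat; the chair paths are not compared here.

The barriers in the gas phase are 28.6 kcal/mol for the cyclopropyl member and 33.2 kcal/mol for the tert-butyl member, a gap of 4.6 kcal/mol with the cyclopropyl member as the lower.

In a conductor-like polarizable continuum model of acetonitrile the barrier is 26.8 kcal/mol for the cyclopropyl member and 30.9 kcal/mol for the tert-butyl member; the cyclopropyl member's is the lower by 4.1 kcal/mol.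

Set against the gas phase, the conductor-like model of acetonitrile moves the cyclopropyl member's barrier by -1.8 kcal/mol and the tert-butyl member's by -2.3 kcal/mol; the tert-butyl member's barrier less the cyclopropyl member's makes a gap of +4.6 kcal/mol before the change and of +4.1 kcal/mol after, a move of 0.5 kcal/mol.

For the 1,479 pairs counted in this class, which 1,517 reactions make up, barriers move by 1.3 kcal/mol in the median, gaps by 0.4 kcal/mol, each taken without its sign; in eight of ten pairs the gap moves by 1.0 kcal/mol at most; 855 of the pairs have a gap that is called in the gas phase: in the conductor-like model of acetonitrile the order is kept in 730 of these, turned round in 1 and too close to call in 124; this pair is among those counted.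

Where a further pair of the class comes in, carry the gap over from the gas phase to the conductor-like model of acetonitrile unchanged and allow 1.0 kcal/mol, which covers eight cases of ten; the barriers themselves move at least twice as far: 1.3 kcal/mol in the median against 0.4 kcal/mol; these numbers are on the change of medium alone, not on how true the continuum model is.

Here the gap moves by 0.5 kcal/mol, which is within the allowance of 1.0 kcal/mol; the pair's order holds: the cyclopropyl member has the lower barrier in the gas phase and in the conductor-like model of acetonitrile.

How often such an estimate holds was counted on some computed cases of the class; for further cases it may hold less often.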